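`C[C:6](C)([C:3]#N)[C:4](N)=[O:9]`

What happens to the atoms in this step, and what margin do I keep for a further step of the same kind?

Let us take it from the ring of four reacting atoms at the saddle point, C6, C3, C4 and O9, in which the bonds change; the reaction as drawn is `C[C:6](C)([C:3]#N)[C:4](N)=[O:9]>>C[C:6]1(C)[O:9][C@@:4]1(N)[C:3]#N`. The bonds that change in this step: a carbon-carbon bond forms, a carbon-oxygen bond forms, a carbon-carbon bond breaks and a carbon-oxygen double bond becomes a single bond; the members of its class, steps that start from one molecule, drawn from two public data sets and recomputed here, share this pattern. In the steps of one class the same bonds change and the same ones share an atom; the members have at most 10 non-hydrogen atoms.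

Now the reactant, atom by atom. It is a single open-chain molecule, a primary amide. C6 is a quaternary carbon: it bears two methyl groups, the cyano group through its carbon C3, and the amide carbon C4. C4 is joined to C6 by a single bond, and it carries an amino group and a double bond to O9. C3 is triple-bonded to its nitrogen.

Now the changes, all in the same step. C6-C3 breaks, which parts the cyano group from C6. C4-C3 forms, and that group now stands on C4. C6-O9 forms, and C4-O9 drops to a single bond. New in the product is a three-membered ring of C6, O9 and C4, an epoxide. In it C4 bears the amino and cyano groups and is drawn as a stereocentre of one configuration, while C6 bears the two methyl groups.

The two barriers told here count from the minimum at the reactant end of the path; in this class one molecule passes through the saddle point; all at B3LYP-D3(BJ)/def2-SVP in the gas phase, the geometries and harmonic frequencies too. At absolute zero the vibrations still hold energy, the zero-point energy; its change up to the saddle point corrects the electronic barrier. -3.8 kcal/mol: that is the correction of this step, whose barrier is 96.2 kcal/mol in electronic energy and 92.4 kcal/mol with zero-point energy. Among 118 steps of this class the correction runs from -3.8 kcal/mol to -1.5 kcal/mol in four cases of five, with -2.3 kcal/mol as its median; the step told here lies at the lower end of that range. A margin of 1.5 kcal/mol around the electronic barrier less 2.3 kcal/mol took in at least four in five of these steps: keep it for a further step. Here: 93.9 kcal/mol with the median correction, 92.4 kcal/mol by the calculation: 1.5 kcal/mol apart, inside the margin.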